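The ring in which the bonds change holds six reacting atoms at the saddle point, four carbons of one molecule and two of the other, in this reaction: `CC[c:6]1o[cH:8][cH:9][cH:5]1.O=C[CH:2]=[CH2:7]>>CC[C@:6]12O[C@H:8]([CH:9]=[CH:5]1)[CH2:7][C@H:2]2C=O`. As drawn, from left to right, this step is a Diels-Alder reaction. The diene, `CC[c:6]1[cH:5][cH:9][cH:8]o1`, is a furan with an ethyl group: its five-membered ring runs through C6, C5, C9, C8 and the ring oxygen, which links C6 and C8. C6 bears the ethyl group and C8 a hydrogen, and the drawing has the double bonds C6-C5 and C9-C8, joined by the single bond C5-C9. The dienophile, `[CH2:7]=[CH:2]C=O`, is acrolein: C2 bears the formyl group and a hydrogen, and C7 is the methylene end of the double bond C2-C7. Two bonds form, C6-C2 and C8-C7. C6-C5 drops to a single bond, C9-C8 drops to a single bond, C2-C7 drops to a single bond, and C5-C9 rises to a double bond. The product, `CC[C@:6]12[CH:5]=[CH:9][C@H:8]([CH2:7][C@H:2]1C=O)O2`, has a new six-membered carbon ring with the oxygen as a bridge between C6 and C8, and C6 with its ethyl group now stands bonded to C2 with its formyl group. The transition state is exo, with the formyl group as reference group, and s-cis. One level throughout, B3LYP-D3(BJ)/def2-SVP, geometries and harmonic frequencies included; 298.15 K, ideal gases at 1 atm each; in this class two molecules meet at the saddle point; each barrier is taken from the separated molecules. The Gibbs free energy of activation is the electronic barrier plus the changes in zero-point energy and thermal enthalpy, plus the entropy term, which is minus the temperature times the change in entropy. For this step the calculation gives 12.5 kcal/mol in electronic energy and 27.4 kcal/mol in free energy: its correction is +14.9 kcal/mol. The entropy term alone comes to +14.0 kcal/mol: at the saddle point two molecules move as one unit, and free motion has turned into vibration. The class is counted over 3,917 steps: their median correction is +15.0 kcal/mol, and four in five of them fall between +14.2 kcal/mol and +15.8 kcal/mol; the step told here lies inside that range. On a further step of the class add 15.0 kcal/mol to the electronic barrier and keep a margin of 0.8 kcal/mol: that held in at least four of five counted steps. Applied here the rule yields 27.5 kcal/mol, the calculation 27.4 kcal/mol; that leaves 0.1 kcal/mol, which is inside the margin.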